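`C[CH:5]=O.CN(C)[CH:2]=[CH2:7]`

What does the group on C2 do to the step in which acetaldehyde adds across a carbon-carbon double bond?

The reaction is `C[CH:5]=O.CN(C)[CH:2]=[CH2:7]>>CN(C)[CH2:2][CH2:7][C:5](C)=O`: the aldehyde `C[CH:5]=O` meets the dimethylamino member `[CH2:7]=[CH:2]N(C)C`, and in the second case it meets the 2-aminopropan-2-yl member `[CH2:7]=[CH:2]C(C)(C)N`. In each case C5-H5 breaks, H5 moves over to make the new bond C2-H5, C7-C5 forms, and C2-C7 drops to a single bond, with the reacting atoms in a ring of four atoms at the transition state.

Where does the change sit? The group stands on C2 itself, an atom that gains a bond in this step. In the dimethylamino member a nitrogen is bonded straight to C2; in the 2-aminopropan-2-yl member the atom on C2 is a carbon, and that carbon bears the nitrogen and two methyl groups. Three questions are open: how high is each barrier, how far has each bond come at the transition state, and where does each step end?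

Take the barrier. What follows is electronic energy at ωB97M-V/def2-TZVP on geometries from B3LYP-D3(BJ)/def2-SVP in the gas phase wherever nothing else is named, with each barrier counted from the complex of the two partners. In the calculation, going from the 2-aminopropan-2-yl member to the dimethylamino member lowers the barrier in electronic energy above the complex of the two partners at ωB97M-V/def2-TZVP//B3LYP-D3(BJ)/def2-SVP in the gas phase by 8.6 kcal/mol, from 51.9 kcal/mol to 43.3 kcal/mol.

Now the transition states, one bond at a time. Start at C2, the atom that carries the group. How long is C2-H5 at each saddle point? In the optimised structures, C2-H5 at the transition state of the 2-aminopropan-2-yl member, 1.67 Å, is shorter than that bond at the transition state of the dimethylamino member, 1.74 Å. Bond orders are Wiberg bond orders in the IAO basis, at B3LYP-D3(BJ)/def2-SVP. How much of its change has that bond made? The share of its change in bond order that C2-H5 has made at the transition state of the 2-aminopropan-2-yl member, 22%, and that at the transition state of the dimethylamino member, 26%, are about the same.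

C7 is the other end of the double bond, and C5 binds there. What does the new carbon-carbon bond look like? As computed, C7-C5 at the transition state of the 2-aminopropan-2-yl member, 1.75 Å, is longer than that bond at the transition state of the dimethylamino member, 1.59 Å. In bond order, the share of its change in bond order that C7-C5 has made at the transition state of the 2-aminopropan-2-yl member, 65%, is smaller than that at the transition state of the dimethylamino member, 88%.

The third bond is the one that breaks. How far has H5 moved from C5? At the saddle points, C5-H5 at the transition state of the 2-aminopropan-2-yl member, 1.23 Å, is shorter than that bond at the transition state of the dimethylamino member, 1.32 Å. For the bond order, the share of its change in bond order that C5-H5 has made at the transition state of the dimethylamino member, 36%, is larger than that at the transition state of the 2-aminopropan-2-yl member, 30%.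

Within each member, how do the bonds stand against one another? At the transition state of the dimethylamino member, C7-C5 is further along than C2-H5, and at the transition state of the dimethylamino member, C7-C5 is further along than C5-H5. Likewise, at the transition state of the 2-aminopropan-2-yl member, C2-H5 is less advanced than C7-C5, and at the transition state of the 2-aminopropan-2-yl member, C5-H5 is less advanced than C7-C5.

Where on the path does each saddle point lie? The transition state of the dimethylamino member is central, and the transition state of the 2-aminopropan-2-yl member is early.

Where does the step end, once the ketone stands complete? The reaction energy in electronic energy between the minima at the two ends of the path at ωB97M-V/def2-TZVP//B3LYP-D3(BJ)/def2-SVP in the gas phase for the dimethylamino member, -19.2 kcal/mol, is higher than that for the 2-aminopropan-2-yl member, -25.9 kcal/mol.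

Which C5-H5 distance goes with which barrier in this pair?

In this pair the lower barrier in electronic energy above the complex of the two partners at ωB97M-V/def2-TZVP//B3LYP-D3(BJ)/def2-SVP in the gas phase goes with the longer C5-H5 distance at the transition state.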